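I have the step in front of me: `N#CC1CCC[C:5](=[O+:3][O-:8])[CH2:1]CC1>>N#C[C@H]1CCC/[C:5]([O:3][OH:8])=[CH:1]\CC1`. H1-O8 has to form and H1-C1 has to break. C1 is a ring carbon joined to C5, C5 carries O3, and O3 carries O8. The drawing puts a positive charge on O3 and a negative charge on O8. The product side shows neither charge. C1-C5 rises to a double bond. C5-O3 drops to a single bond. The ring has eight members on both sides, and the cyano group stays on its ring carbon.

The step drawn here, read from left to right, is a 1,4-shift of a hydrogen from the syn alkyl group of a carbonyl oxide to its end oxygen. Hydrogen shifts across the eight-membered ring were not computed, so the 1,4-shift is not shown to be the fastest path of this carbonyl oxide.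

Now I fix the frame. The saddle point and the minima on both sides were optimised at B3LYP-D3(BJ)/def2-SVP. Every other level I use is a single point on those geometries. I put three questions to each level. How high is the barrier? What is the reaction energy? What is the shift of the barrier against the geometry's own level?

Unless the sentence names something else, read every energy as electronic energy at B3LYP-D3(BJ)/def2-SVP in the gas phase and every barrier as measured from the reactant at its lowest located minimum. I start where the geometries were found. The step has a 14.4 kcal/mol barrier above the reactant at its lowest located minimum, in electronic energy at B3LYP-D3(BJ)/def2-SVP in the gas phase. Next comes a reaction energy of -18.2 kcal/mol between the reactant and the product, each at its lowest located minimum, in electronic energy at B3LYP-D3(BJ)/def2-SVP in the gas phase. I commit to that pair as my reference.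

Now the basis set. I hold on to the same geometries and take B3LYP-D3(BJ)/def2-TZVP. What is the barrier now? The calculation has a 16.1 kcal/mol barrier above the reactant at its lowest located minimum, in electronic energy at B3LYP-D3(BJ)/def2-TZVP//B3LYP-D3(BJ)/def2-SVP in the gas phase. The reaction energy is next: the step has a reaction energy of -17.4 kcal/mol between the reactant and the product, each at its lowest located minimum, in electronic energy at B3LYP-D3(BJ)/def2-TZVP//B3LYP-D3(BJ)/def2-SVP in the gas phase. I note the shift: going from B3LYP-D3(BJ)/def2-SVP to B3LYP-D3(BJ)/def2-TZVP//B3LYP-D3(BJ)/def2-SVP, in electronic energy in the gas phase, raises the barrier, counted from the reactant at its lowest located minimum, by 1.7 kcal/mol.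

I move on to B3LYP/6-31G(d). How high is the saddle point here? The step now has a 16.8 kcal/mol barrier above the reactant at its lowest located minimum, in electronic energy at B3LYP/6-31G(d)//B3LYP-D3(BJ)/def2-SVP in the gas phase. For the two ends of the path I write down a reaction energy of -15.0 kcal/mol between the reactant and the product, each at its lowest located minimum, in electronic energy at B3LYP/6-31G(d)//B3LYP-D3(BJ)/def2-SVP in the gas phase. Going from B3LYP-D3(BJ)/def2-SVP to B3LYP/6-31G(d)//B3LYP-D3(BJ)/def2-SVP, in electronic energy in the gas phase, raises the barrier, counted from the reactant at its lowest located minimum, by 2.4 kcal/mol.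

Now another name on the same geometries: M06-2X/6-31G(d). Same three questions. I read off a 16.3 kcal/mol barrier above the reactant at its lowest located minimum, in electronic energy at M06-2X/6-31G(d)//B3LYP-D3(BJ)/def2-SVP in the gas phase. Then I take a reaction energy of -20.0 kcal/mol between the reactant and the product, each at its lowest located minimum, in electronic energy at M06-2X/6-31G(d)//B3LYP-D3(BJ)/def2-SVP in the gas phase. Going from B3LYP-D3(BJ)/def2-SVP to M06-2X/6-31G(d)//B3LYP-D3(BJ)/def2-SVP, in electronic energy in the gas phase, raises the barrier, counted from the reactant at its lowest located minimum, by 1.9 kcal/mol.

I turn to PBE0-D3(BJ)/def2-SVP, with the basis set of the reference. What does it give for the saddle point? It gives a 12.6 kcal/mol barrier above the reactant at its lowest located minimum, in electronic energy at PBE0-D3(BJ)/def2-SVP//B3LYP-D3(BJ)/def2-SVP in the gas phase. Beside it I set a reaction energy of -18.5 kcal/mol between the reactant and the product, each at its lowest located minimum, in electronic energy at PBE0-D3(BJ)/def2-SVP//B3LYP-D3(BJ)/def2-SVP in the gas phase. Going from B3LYP-D3(BJ)/def2-SVP to PBE0-D3(BJ)/def2-SVP//B3LYP-D3(BJ)/def2-SVP, in electronic energy in the gas phase, lowers the barrier, counted from the reactant at its lowest located minimum, by 1.8 kcal/mol.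

One level remains. I ask the same things one last time. The step has a 14.4 kcal/mol barrier above the reactant at its lowest located minimum, in electronic energy at ωB97X-D/def2-SVP//B3LYP-D3(BJ)/def2-SVP in the gas phase. Its ends come with a reaction energy of -19.2 kcal/mol between the reactant and the product, each at its lowest located minimum, in electronic energy at ωB97X-D/def2-SVP//B3LYP-D3(BJ)/def2-SVP in the gas phase. Going from B3LYP-D3(BJ)/def2-SVP to ωB97X-D/def2-SVP//B3LYP-D3(BJ)/def2-SVP, in electronic energy in the gas phase, moves the barrier, counted from the reactant at its lowest located minimum, by 0.0 kcal/mol: the two values count as about the same.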